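One group is exchanged between two aldehydes, and nothing else differs. The methoxycarbonyloxy member starts from `COC(=O)OC[CH:5]=[O:6]`, the methoxymethyl member from `COCC[CH:5]=[O:6]`, and both meet the same diene, `C1CC12[CH:8]=[CH:3][CH:1]=[CH:9]2`. For the methoxycarbonyloxy member the step is drawn as `C1CC12[CH:8]=[CH:3][CH:1]=[CH:9]2.COC(=O)OC[CH:5]=[O:6]>>COC(=O)OC[C@H:5]1[C@H:8]2C3(CC3)[C@H:9]([CH:1]=[CH:3]2)[O:6]1`.

Two bonds form, C8-C5 and C9-O6. C5-O6 drops to a single bond. In the five-membered ring of the diene, C3-C1 rises to a double bond, and C8-C3 and C1-C9 drop to single bonds. The exchanged group stands on the methylene bonded to C5. It sits on none of the reacting atoms, then, but one carbon away from an atom that gains a bond.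

Does a change at that spot reach the barrier at all? Does it reach C8-C5, the bond at C5, and C9-O6 in the same measure? And does it touch the end of the step?

The barrier comes at once. What follows is electronic energy at ωB97M-V/def2-TZVP on geometries from B3LYP-D3(BJ)/def2-SVP in the gas phase, with each barrier counted from the separated molecules, wherever nothing else is named. In the calculation, from the methoxymethyl member to the methoxycarbonyloxy member the barrier in electronic energy above the separated molecules at ωB97M-V/def2-TZVP//B3LYP-D3(BJ)/def2-SVP in the gas phase goes down by 5.6 kcal/mol, from 26.3 kcal/mol to 20.7 kcal/mol.

What do the two transition states look like? In each member the reacting atoms form a ring of six atoms, and the shape is exo. The bond orders are of Wiberg's kind, in the IAO basis and the charges are IAO charges, at B3LYP-D3(BJ)/def2-SVP. Where on the path does each one stand? Here the transition state is central in both members.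

The methylene carrying the group is bonded to C5, and the new bond at C5 is C8-C5. How has it come along in each member, set against C9-O6, the new bond at O6? At the transition state of the methoxycarbonyloxy member, C8-C5 is further along than C9-O6, and C8-C5 is further along than C9-O6 at the transition state of the methoxymethyl member.

What of the share each bond has made, and the charges on the four atoms that gain bonds? Side by side, the two members are about the same in the share of its change in bond order that C8-C5 has made, the share of its change in bond order that C9-O6 has made, the charge on C8, the charge on C9, the charge on C5 and the charge on O6, all at the transition state.

Where does each member end once both new bonds stand? For the two products, the reaction energy in electronic energy between the separate, relaxed molecules of the two sides at ωB97M-V/def2-TZVP//B3LYP-D3(BJ)/def2-SVP in the gas phase for the methoxymethyl member, -7.5 kcal/mol, is higher than that for the methoxycarbonyloxy member, -10.9 kcal/mol.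

How far does the effect on the barrier hang on the method? From the geometry calculation itself, the barrier in electronic energy above the separated molecules at B3LYP-D3(BJ)/def2-SVP in the gas phase for the methoxycarbonyloxy member, 16.6 kcal/mol, is lower than that for the methoxymethyl member, 23.2 kcal/mol.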